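Let us begin with what stays put. In both reactions the alkyne `[CH:5]#[C:9]c1ncco1` meets an azide, and its terminal carbon C5 and its inner carbon C9 are the two atoms that take new bonds to nitrogen. The oxazole ring on C9 comes through both reactions as drawn. Here is the methylsulfonyl member written out, with its atoms numbered: `CS(=O)(=O)[N:6]=[N+:4]=[N-:3].c1coc([C:9]#[CH:5])n1>>CS(=O)(=O)[n:6]1[n:4][n:3][c:9](-c2ncco2)[cH:5]1`. N6-C5 forms, N3-C9 forms, and the azide chain of N6, N4 and N3 ends up in a five-membered ring with C5 and C9.

Now the one change. The group on N6 is methylsulfonyl in `CS(=O)(=O)[N:6]=[N+:4]=[N-:3]` and isopropyl in `CC(C)[N:6]=[N+:4]=[N-:3]`. N6 gains a bond in this step. The group we are changing sits right on a reacting atom, and N3 stands at the other end of the azide. What does that change do to the barrier? What do the two new bonds look like at each transition state? And where on the azide does the charge differ between the two members?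

We need energies now, and a convention for them: what follows is electronic energy at ωB97M-V/def2-TZVP on geometries from B3LYP-D3(BJ)/def2-SVP in the gas phase, with each barrier counted from the separated molecules, wherever nothing else is named. In the calculation, going from the methylsulfonyl member to the isopropyl member lowers the barrier in electronic energy above the separated molecules at ωB97M-V/def2-TZVP//B3LYP-D3(BJ)/def2-SVP in the gas phase by 2.0 kcal/mol, from 20.3 kcal/mol to 18.3 kcal/mol.

Next we put the two transition states beside each other, and for that we fix our terms: the bond orders are of Wiberg's kind, in the IAO basis and the charges are IAO charges, at B3LYP-D3(BJ)/def2-SVP. As for the position along the path, the transition state is early in both members. The group stands on N6. The bond to look at next is N6-C5, with N3-C9 beside it. How long is each in the methylsulfonyl member? N6-C5 at the transition state of the methylsulfonyl member, 2.12 Å, is shorter than N3-C9, 2.28 Å. How far has each of them come there? At the transition state of the methylsulfonyl member, N6-C5 and N3-C9 are about equally far along. Over to the isopropyl member, with the same two distances: N6-C5 at the transition state of the isopropyl member, 2.11 Å, is shorter than N3-C9, 2.31 Å. Laid beside each other, the two members are about the same in the N6-C5 distance, the N3-C9 distance, the charge on C5 and the charge on C9, all at the transition state.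

Where does each step end, once the ring has closed? The reaction energy in electronic energy between the separate, relaxed molecules of the two sides at ωB97M-V/def2-TZVP//B3LYP-D3(BJ)/def2-SVP in the gas phase for the isopropyl member, -79.0 kcal/mol, is lower than that for the methylsulfonyl member, -68.9 kcal/mol.

Back at the transition states, we take the atom that carries the group. The charge on N6 at the transition state of the isopropyl member, -0.19 e, is more positive than that at the transition state of the methylsulfonyl member, -0.43 e. At the other end of the azide, the charge on N3 at the transition state of the methylsulfonyl member, -0.10 e, is more positive than that at the transition state of the isopropyl member, -0.14 e. Does the charge on N3 go along with the barrier here?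

In this pair the lower barrier in electronic energy above the separated molecules at ωB97M-V/def2-TZVP//B3LYP-D3(BJ)/def2-SVP in the gas phase goes with the more negative charge on N3 at the transition state.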